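`CC(=O)[N-:8]/[N+:4](C)=[N:1]/C(F)F.Cl[C:9]#[CH:6]`

The bonds that have to be made and broken are read off the labels N1, C6, N8 and C9 in `CC(=O)[N-:8]/[N+:4](C)=[N:1]/C(F)F.Cl[C:9]#[CH:6]>>CC(=O)[N:8]1[N:4](C)[N:1](C(F)F)[CH:6]=[C:9]1Cl`. As drawn, from left to right, this step is a 1,3-dipolar cycloaddition of an azimine to an alkyne. The left side holds two molecules. One is the azimine, an open chain of three nitrogens, N8, N4 and N1. N8 carries the acetyl group and a formal negative charge. N4, the middle nitrogen, carries a methyl group and a formal positive charge, and it is doubly bonded to N1, which carries the difluoromethyl group. The partner is chloroacetylene, in which a triple bond joins C6, bearing hydrogen, to C9, bearing chlorine. The right side holds one neutral molecule, a five-membered ring of three nitrogens and two carbons. Two bonds form, N1-C6 and N8-C9, and none breaks as drawn. Each new bond joins an end of the nitrogen chain to an end of the former triple bond: the acetyl-bearing nitrogen is attached to the chlorine-bearing carbon, and the difluoromethyl-bearing nitrogen to the hydrogen-bearing carbon. N1-N4 drops to a single bond, and C6-C9 is a double bond on the product side. The formal charges on N8 and N4 are gone in the ring. Each reaction energy is taken between the separate, relaxed molecules of the two sides; electronic energies in the gas phase are used throughout; both levels are run on one set of geometries, from B3LYP-D3(BJ)/def2-SVP. At B3LYP/def2-SVP this step's reaction energy is -63.4 kcal/mol; at B3LYP-D3(BJ)/def2-SVP it is -71.4 kcal/mol, a shift of -8.0 kcal/mol. For this class (413 counted steps), the median shift is -8.1 kcal/mol and eight of ten fall between -9.8 kcal/mol and -6.8 kcal/mol; this step, one of those counted, lies inside that span. With a further step of this class in hand, the reaction energy at B3LYP-D3(BJ)/def2-SVP is estimated as the one at B3LYP/def2-SVP less 8.1 kcal/mol, allowing 1.7 kcal/mol, as far as that span reaches from the median; what the margin covers is the shift's spread among the counted steps, not the error of either level. For this step the rule yields -63.4 kcal/mol less 8.1 kcal/mol, that is -71.5 kcal/mol, where B3LYP-D3(BJ)/def2-SVP gives -71.4 kcal/mol, 0.1 kcal/mol away, inside the margin.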